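The forecaster's first thought on seeing the structures was of the anion, and of how weak a nucleophile it would be for an anion.

The reaction as drawn is `c1(cccc(C(Nc2c3c([c:6]([O-:2])c(c2)Sc2[nH]ncn2)cccc3)=O)c1)[N+]([O-])=O.c1c([CH2:7][Br:3])ccc(F)c1>>c1(cc([N+]([O-])=O)ccc1)C(=O)Nc1cc(Sc2ncn[nH]2)[c:6]([O:2][CH2:7]c2ccc(F)cc2)c2ccccc21.[Br-:3]`. In kind, the step is a halide displacement at carbon by an aryloxide. In the substrate O2 is bonded to C6 of a naphthalene ring system, and the carbon next to C6 bears a sulfur linked to a triazole ring. In the fluorobenzyl bromide, Br3 is bonded to the methylene carbon C7. Between the two sides O2-C7 forms and C7-Br3 breaks.

The forecaster reasoned that the charge on the oxygen would be spread into the ring system. It argued that the sulfur substituent, the remote amide and the nitrobenzoyl group would help to stabilise that charge. On the electrophile side, the forecaster expected the benzylic position to be favourable. Bromide was thought to be a good leaving group. The forecaster assumed that an anion and a polar molecule would gain ion-dipole attraction. It inferred that the electronic energy of the saddle point should lie close to that of the separated partners. Joining two molecules into one should then cost free energy, and the forecaster concluded that this cost should make up the greater part of the barrier. For the geometry, the forecaster pictured a fairly loose transition state at the benzylic centre. It expected the carbon-bromine bond to be stretched from its reactant length, and it expected the forming carbon-oxygen bond to be within bonding reach.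

The source of both geometries and energies is a neural network potential, OrbMol v2. Numbers mean gas-phase free energy (low modes treated after Grimme, 1 atm and 298 K), counted from the isolated molecules, if nothing else is said. For the step as drawn, the calculation arrives at a barrier of 28.7 kcal/mol. The blind guess of 14.0 kcal/mol for the barrier was 14.7 kcal/mol too low. The two sides of the reaction stand apart by a reaction energy of 18.7 kcal/mol between the isolated, relaxed molecules of the two sides. The path was traced from a single initial conformer.

Next comes the saddle point itself, whose computed structure has an angle O2-C7-Br3 of 166° in the transition structure. GFN2-xTB gave the Wiberg bond orders and the charges. In that same structure the calculation returns O2-C7 with a bond order of 0.33 at the transition state, beside C7-Br3 with a bond order of 0.42 and C6-O2 with a bond order of 1.34. As for the two reactants, the substrate has given up charge at the transition state, and the fluorobenzyl bromide has taken up charge at the saddle point.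

The lengths remain. The new bond appears in the product with O2-C7 of length 1.44 Å at the path's product end, and the saddle point has O2-C7 measuring 2.01 Å at the saddle. The forecast of 2.00 Å for O2-C7 lay 0.01 Å too short. The bond that breaks appears in the reactant with a C7-Br3 separation of 1.97 Å at the path's start, and the saddle point has C7-Br3 measuring 2.51 Å at the saddle point. The guess of 2.35 Å for C7-Br3 was 0.16 Å too short. The potential was built to copy ωB97M-V in def2-TZVPD. In a polar solvent, which stabilises the halide ion, such an alkylation as a rule runs downhill; the uphill reaction energy holds for the gas phase.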